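Start with what is drawn. In the reactant `[H]/N=[C:8](\OC)[NH:4][CH:1]=[O:9]` the carbon C8 carries three heteroatom neighbours: an imine nitrogen with its hydrogen, a methoxy group, and the nitrogen N4. N4 holds one hydrogen and sits between C8 and the formyl carbon C1, which is double-bonded to O9. In the product `[H]/N=[C:8](\OC)[O:9]/[CH:1]=[N:4]/[H]` C8 keeps its imine nitrogen and its methoxy group but now hangs on O9. The bond C8-O9 forms and the bond C8-N4 breaks. In the drawings N4-C1 rises to a double bond and C1-O9 drops to a single bond. The atoms C8, N4, C1 and O9 make up a ring of four atoms at the transition state.

What would one expect from these drawings alone? The forecaster reasoned that O9 would act as the attacking atom on C8. It reasoned that C8 could take on some tetrahedral character, so the new bond to oxygen should build up while the bond to nitrogen still held. The forecaster thought that giving up the nitrogen link would cost the stabilisation of the amide unit. The forecaster judged the product to be the poorer partner in stability, and it expected the transition state to lie toward the product side for that reason. The forecaster expected no true intermediate, only one pass over one transition state. The forecaster argued that a four-membered arrangement with a distorted C8 should demand a costly climb, and it guessed a value for that climb.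

Now the walk along the path, with two conventions settled beforehand. On the energies, what follows is electronic energy at B3LYP-D3(BJ)/def2-SVP in the gas phase wherever nothing else is named, with each barrier counted from the minimum at the reactant end of the path. On the bonding, the bond orders are of Wiberg's kind, in the IAO basis and the charges are IAO charges.

The place to look is C8 and its two contacts, the one to N4 and the one to O9. The calculation gives a point on the way up: at 26% of the stretch of the path in which the bonds change the electronic energy at B3LYP-D3(BJ)/def2-SVP in the gas phase is 34.5 kcal/mol above the minimum at the reactant end of the path, with C8-O9 at 2.09 Å (bond order 0.11), C8-N4 at 1.65 Å (0.79).

Next comes the top of the path. How high is the barrier? The calculation gives a 56.5 kcal/mol barrier in electronic energy above the minimum at the reactant end of the path at B3LYP-D3(BJ)/def2-SVP in the gas phase. A second level on the same geometries gives a 55.2 kcal/mol barrier in electronic energy above the minimum at the reactant end of the path at ωB97M-V/def2-TZVP//B3LYP-D3(BJ)/def2-SVP in the gas phase. On the height: the blind forecast of 45.0 kcal/mol for the barrier in electronic energy above the minimum at the reactant end of the path at B3LYP-D3(BJ)/def2-SVP in the gas phase came out 11.5 kcal/mol too low.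

Where does that top lie along the stretch? According to the calculation, the transition state comes at 57% of the stretch of the path in which the bonds change. On the position: the blind forecast that the transition state would be late does not hold: judged by how far the bond changes have come, the transition state is central.

How do the two bonds at C8 compare along the path? The calculation finds that C8-N4 is half changed at 49% of the stretch of the path in which the bonds change, and that C8-O9 is half changed at 60% of that stretch. On the sequence: the blind forecast that C8-O9 would change before C8-N4 along the path has the numbers leaning against it: they put C8-N4 ahead, though not by enough on every measure for a firm call.

Past the top, the same two contacts at C8 are again what to watch, now near the product end. There the calculation finds that at 99% of the stretch of the path in which the bonds change the electronic energy at B3LYP-D3(BJ)/def2-SVP in the gas phase is 29.0 kcal/mol above the minimum at the reactant end of the path, with C8-O9 at 1.47 Å (bond order 0.85), C8-N4 at 2.29 Å (0.04).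

The remaining question is whether the path has a resting place anywhere between its two ends. On that count, the blind forecast that the path would run in one stage holds: along the path the bonds change in one stage.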